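Which bonds have to be made and broken here? You read them off the labels in `COC(=O)[N:8]=[N+:2]=[N-:7].CC/[CH:6]=[CH:5]/C>>CC[C@H:6]1[N:7]=[N:2][N:8](C(=O)OC)[C@@H:5]1C`. N8-C5 forms and N7-C6 forms. You will find no bond that breaks as drawn: C5-C6 drops to a single bond, and N8-N2 drops to a single bond.

What do the atoms carry? N8 bears the ester group, N2 carries the formal plus charge and N7 the formal minus charge. On the alkene, C5 bears the methyl group and C6 the ethyl group. The new bonds join the two ends of the azide chain to these two carbons. The step drawn here, read from left to right, is a 1,3-dipolar cycloaddition of an azide to an alkene. At the saddle point the reacting atoms form a ring of five atoms.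

Where were the structures found? The saddle point and the minima on both sides were optimised at B3LYP-D3(BJ)/def2-SVP in gas phase, and every other level you meet today is a single point on those geometries. So two questions are open. How high is the barrier at each level? And how far apart do the numbers lie?

Energies are given in electronic energy at B3LYP-D3(BJ)/def2-SVP in the gas phase and a barrier is counted from the separated molecules, unless something else is named. Start with the geometry's own level, where the calculation gives a 13.0 kcal/mol barrier in electronic energy above the separated molecules at B3LYP-D3(BJ)/def2-SVP in the gas phase. What happens with a new basis set on those structures? That single point yields a 16.9 kcal/mol barrier in electronic energy above the separated molecules at B3LYP-D3(BJ)/def2-TZVP//B3LYP-D3(BJ)/def2-SVP in the gas phase. The next level keeps the basis set of the optimisation, and there you find a 13.5 kcal/mol barrier in electronic energy above the separated molecules at PBE0-D3(BJ)/def2-SVP//B3LYP-D3(BJ)/def2-SVP in the gas phase. The last level brings its own functional and its own basis set, and it comes out at a 22.0 kcal/mol barrier in electronic energy above the separated molecules at ωB97X-D/def2-TZVP//B3LYP-D3(BJ)/def2-SVP in the gas phase.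

Now turn to the other end of the step, the ring product. At the geometry's own level you have a reaction energy that comes to -32.1 kcal/mol in electronic energy between the separate, relaxed molecules of the two sides at B3LYP-D3(BJ)/def2-SVP in the gas phase. Take the levels in the same order. The next one has a reaction energy that comes to -25.1 kcal/mol in electronic energy between the separate, relaxed molecules of the two sides at B3LYP-D3(BJ)/def2-TZVP//B3LYP-D3(BJ)/def2-SVP in the gas phase. Then comes a reaction energy that comes to -39.5 kcal/mol in electronic energy between the separate, relaxed molecules of the two sides at PBE0-D3(BJ)/def2-SVP//B3LYP-D3(BJ)/def2-SVP in the gas phase. The last one has a reaction energy that comes to -31.6 kcal/mol in electronic energy between the separate, relaxed molecules of the two sides at ωB97X-D/def2-TZVP//B3LYP-D3(BJ)/def2-SVP in the gas phase.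

So what separates each barrier from the one at the geometry's own level? Begin with the new basis set: from B3LYP-D3(BJ)/def2-SVP to B3LYP-D3(BJ)/def2-TZVP//B3LYP-D3(BJ)/def2-SVP the barrier, counted from the separated molecules, rises by 3.9 kcal/mol; both barriers are in electronic energy in the gas phase. Now the next level: from B3LYP-D3(BJ)/def2-SVP to PBE0-D3(BJ)/def2-SVP//B3LYP-D3(BJ)/def2-SVP the barrier, counted from the separated molecules, moves by 0.5 kcal/mol: the two values count as about the same; both barriers are in electronic energy in the gas phase. And for the last level, from B3LYP-D3(BJ)/def2-SVP to ωB97X-D/def2-TZVP//B3LYP-D3(BJ)/def2-SVP the barrier, counted from the separated molecules, rises by 9.0 kcal/mol; both barriers are in electronic energy in the gas phase.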